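`C/[N+:6]([CH2-:7])=[CH:1]/[C:5](C)=O.CC(C)[C:9]#[CH:2]`

Which bonds must you make, and which must you break, among the labelled atoms C1, C2, C7 and C9? Read them off the drawing: `C/[N+:6]([CH2-:7])=[CH:1]/[C:5](C)=O.CC(C)[C:9]#[CH:2]>>CC(C)[C:9]1=[CH:2][C@@H:1]([C:5](C)=O)[N:6](C)[CH2:7]1`. As drawn, from left to right, this step is a 1,3-dipolar cycloaddition of an azomethine ylide to an alkyne. Take the ylide on the left. N6 bears a methyl group and a positive formal charge; it has a double bond to C1 and a single bond to C7, and C7 is a methylene end with a negative formal charge. C1 carries one hydrogen and an acetyl group, whose carbonyl carbon is C5. The partner is an alkyne with the triple bond C2-C9: C2 is the terminal carbon with its hydrogen, and C9 bears an isopropyl group. What has to be made? Two bonds form, C1-C2 and C7-C9. What has to be broken? As drawn, no bond breaks. C2-C9 is a double bond in the product. The new ring has five members: N6, C1, C2, C9 and C7. There N6 has three single bonds and no charge, C7 is an uncharged methylene, and C1, bonded to N6, C2, C5 and hydrogen, is a stereocentre. Barriers are heights above the separated molecules; one level serves throughout, B3LYP-D3(BJ)/def2-SVP, and the energies are electronic; no structure was relaxed in a solvent model: each such model acts on the gas-phase geometries as they are. For this step the calculation gives a barrier of 4.1 kcal/mol in the gas phase and of 5.6 kcal/mol in a conductor-like polarizable continuum model of toluene; that makes a shift of +1.5 kcal/mol. Taking the 142 counted steps of the class together, the median of the shifts is +1.4 kcal/mol, and +1.0 kcal/mol to +1.7 kcal/mol is the span of eight in ten; this step is one of the counted; it lies within that span. Should a further step of the class come up, add 1.4 kcal/mol to its barrier in the gas phase to estimate the one in the conductor-like model of toluene, in most cases within 0.4 kcal/mol (so far does the span reach from its median); such a margin leaves the continuum model's own error aside. Worked through for this step, 4.1 kcal/mol plus 1.4 kcal/mol equals 5.5 kcal/mol; in the conductor-like model of toluene the calculation finds 5.6 kcal/mol; the gap, 0.1 kcal/mol, lies inside the margin; had nothing been added, 1.5 kcal/mol would lie between the two.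

How often such an estimate holds was counted on some computed cases of the class; for further cases it may hold less often.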